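Bonds to make and break, labels as in `c1cc([N:9]=[C:8]=[N:4]c2ccoc2)co1.C[C:6](=[O:2])[OH:7]>>C[C:6]([O:2]/[C:8]([NH:9]c1ccoc1)=[N:4]\c1ccoc1)=[O:7]`: N9-H7 and C8-O2 are the new ones, and O7-H7 is the one that is lost. As drawn, from left to right, this step is an addition of a carboxylic acid to a carbodiimide over a ring of six, giving the O-acylisourea.

Left side first, two molecules. `[C:8](=[N:9]c1ccoc1)=[N:4]c1ccoc1` is the carbodiimide, with C8 as its central carbon and one furan ring on each of N9 and N4, attached at a ring carbon that is not next to the ring oxygen. Both nitrogens carry the same substituent, so in the reactant drawing the labels N9 and N4 are interchangeable. `C[C:6](=[O:2])[OH:7]` is acetic acid: C6 is the acid carbon and carries the methyl group, O2 is its carbonyl oxygen, and O7 is the hydroxyl oxygen holding H7.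

Right side, one molecule: `C[C:6](=[O:7])[O:2]/[C:8](=[N:4]\c1ccoc1)[NH:9]c1ccoc1`, the O-acylisourea, which contains every atom of both reactants. The former H7 now sits on N9, and N9-C8 drops to a single bond. O2 is the bridging oxygen, bound to C8 through the new bond and to C6 as well. O2-C6 drops to a single bond. O7 has lost its hydrogen, and C6-O7 rises to a double bond, so O7 is the carbonyl oxygen of the product. The two oxygens of the acid have traded roles: the one that was doubly bound to C6 makes the link to C8, and the one that held the hydrogen is left terminal.

Both reaction energies are differences between the separate, relaxed molecules of the two sides, product side less reactant side; in this class two molecules become one; geometries, harmonic frequencies and energies are all computed at B3LYP-D3(BJ)/def2-SVP in the gas phase; free energies are for ideal gases at 298.15 K, each species at 1 atm. The electronic reaction energy of this step, -21.6 kcal/mol, becomes -6.4 kcal/mol in free energy: the correction amounts to +15.2 kcal/mol. By itself the entropy term is +13.2 kcal/mol: of two molecules' translation and rotation only one molecule's is left in the product; the rest of the correction, +2.0 kcal/mol, is zero-point energy and thermal enthalpy. Over 22,021 computed steps of every class in which two molecules become one (up to 28 non-hydrogen atoms), the median correction is +18.1 kcal/mol, four in five from +16.1 kcal/mol to +19.7 kcal/mol; so a step of no known class is estimated by its electronic reaction energy plus 18.1 kcal/mol, with 2.0 kcal/mol as the margin. That count is mostly of cycloadditions, though, and a whole class of any kind can lie outside its margin, often at about 15 kcal/mol. Within the class, over 49 counted steps, the correction has its median at +15.1 kcal/mol; +14.5 kcal/mol to +16.5 kcal/mol holds four of five; this step's own correction lies inside that range. The finer rule puts the reaction energy in free energy of a further step of the class at its electronic reaction energy plus 15.1 kcal/mol, margin 1.4 kcal/mol, that range's farthest reach from its median; the margins told here describe the correction's spread, not the reaction energy's accuracy. The coarser rule, worked on this step, gives -3.5 kcal/mol where the calculation has -6.4 kcal/mol: 2.9 kcal/mol apart, outside the coarser rule's margin of 2.0 kcal/mol. By the class's median, -21.6 kcal/mol plus 15.1 kcal/mol, the estimate for this step is -6.5 kcal/mol: a gap of 0.1 kcal/mol to the computed -6.4 kcal/mol, inside the class's margin of 1.4 kcal/mol; on this step the class's rule is the closer of the two.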